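`O=c1oc2c(ccc(OC)c2)cc1Cn1ccc([c:9]([O-:2])c1CC)=O.c1c([CH2:8][Br:3])ccc(F)c1`

Two bonds are at stake in this step, O2-C8 and C8-Br3, and the labels stand in the reaction as drawn: `O=c1oc2c(ccc(OC)c2)cc1Cn1ccc([c:9]([O-:2])c1CC)=O.c1c([CH2:8][Br:3])ccc(F)c1>>C(n1c(CC)[c:9]([O:2][CH2:8]c2ccc(cc2)F)c(cc1)=O)c1cc2ccc(cc2oc1=O)OC.[Br-:3]`. On the right of the arrow O2 is bonded to C8 and Br3 stands alone as bromide, so O2-C8 forms and C8-Br3 breaks. In kind, the step is a halide displacement at carbon by an aryloxide.

Which groups stand on the reacting atoms? In the substrate O2 carries the formal negative charge and is bonded to C9. C9 is a ring carbon, flanked by the ring carbon that bears the ethyl group and by the carbonyl carbon of the same ring. That ring holds a nitrogen, and a methylene link joins this nitrogen to the fused ring system with the methoxy group. In the fluorobenzyl bromide C8 is a methylene carbon bonded to two hydrogens, to Br3 and to a benzene ring, and that ring has fluorine in the para position.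

How long are the two reacting bonds at the saddle point? Two lengths frame the question: a C8-Br3 distance of 1.99 Å in the path's first minimum and an O2-C8 distance of 1.44 Å in the path's last minimum. The saddle point has 2.08 Å for O2-C8 and 2.42 Å for C8-Br3 in the transition structure.

For the bonding, GFN2-xTB provided both the charges and the Wiberg bond orders. How far has each bond changed at the saddle point? The optimised structure carries an O2-C8 bond order of 0.28 at the transition state and a C8-Br3 bond order of 0.50.

Does the change reach beyond these two bonds? O2 is also bonded to C9. Here the bond to the ring comes out with a C9-O2 bond order of 1.33.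

Which partner gives electrons? The substrate has given up charge at the saddle point, and the fluorobenzyl bromide has taken up charge at the saddle point.

How high is the barrier? The origin of coordinates and energies is a neural network potential, OrbMol v2. For the energy, numbers mean gas-phase electronic energy, measured from the two partners' complex, where nothing else is named. The calculation gives the step a 10.2 kcal/mol barrier. The path started from one starting conformer. The potential aims to copy ωB97M-V in def2-TZVPD.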